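I look at the step as drawn: `C1(C)(Nc2ccc(C#N)cc2[C@H]([C@@H]1[OH:4])N1C(CCC1)=O)C.[n+:1]1([C:7](C(C)C)=O)ccc(N2CCCC2)cc1.C(C)([O-:2])=O>>C(C)([C:7]([O:4][C@@H]1C(C)(C)Nc2ccc(C#N)cc2[C@H]1N1C(=O)CCC1)=O)C.[OH:2]C(C)=O.c1c[n:1]ccc1N1CCCC1`.

The drawing shows an acyl transfer from an acyl pyridinium ion to an alcohol, with a carboxylate taking the proton.

The first thought of the forecaster was that O4 should attack C7 and that acetate should take H4 as a base. The forecaster was shown the structures, the changing bonds, the method and what was asked, but no number.

Now I read the drawing myself. The substrate bears its hydroxyl group on a ring carbon, with O4 bonded to H4. C7 is the carbonyl carbon of the isobutyryl group. It is bonded to N1 of the pyridinium ring, and that ring carries the formal positive charge. Acetate carries the negative charge, and O2 is its reacting oxygen. O4-C7 forms. H4-O2 forms. C7-N1 breaks. O4-H4 breaks.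

Back to the forecaster's reasoning on the barrier. The forecaster pictured the reactants as a tight ion pair. It reasoned that this pairing would stabilise them and offset much of the reactivity of the pyridinium. It reasoned that the step would neutralise the charges and that the step should be strongly downhill. The forecaster thought that the two methyl groups and the lactam ring near the hydroxyl group would hinder approach to C7. It assumed that the branched isobutyryl group would hinder that approach too. It expected the ion pair to need some reorganisation. The forecaster judged a value for the barrier from these opposing pulls.

Then the proton. The forecaster reasoned that acetate would be a weaker base than an alkoxide and that the proton would need help to move. It expected the bonding of O4 to C7 to make the hydroxyl group much more acidic and to shift the proton toward acetate. It expected O4-H4 to be stretched and H4-O2 to be short at the transition state, with H4 closer to O2 than to O4.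

I turn to the energies.

The measure is gas-phase electronic energy, from the starting minimum; in that minimum the molecules lie together as one complex.

Energies and structures stem from the neural network potential OrbMol v2. The potential stands in for ωB97M-V with def2-TZVPD. The electronic energies were corrected by a small network trained on related steps at the potential's target DFT level.

How high is this step? The calculation yields an 11.8 kcal/mol barrier. The barrier is counted from one conformer and arrangement of the partners, and a lower one is not ruled out.

The blind guess of 9.0 kcal/mol for the barrier lies 2.8 kcal/mol under the calculated value.

The whole step carries a -10.6 kcal/mol reaction energy between the minima at either end, with the products still together as one complex.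

Now the geometry, and I take the heavy atoms at C7. The bond to the pyridine nitrogen shows a C7-N1 distance of 1.46 Å at the reactant end of the path. The ester bond shows O4-C7 at 1.34 Å at the path's product end. Between those pictures I find C7-N1 at 1.53 Å at the transition state and an O4-C7 distance of 1.95 Å at the transition state.

The Wiberg bond orders were computed with GFN2-xTB.

C7 carries a C7-N1 bond order of 0.82 at the saddle and an O4-C7 bond order of 0.36.

I commit to H4 next. The hydroxyl group of the substrate shows O4-H4 of length 1.01 Å at the start of the path. The saddle point has an O4-H4 bond order of 0.26 in the transition state and an O4-H4 distance of 1.36 Å at the saddle point.

The guess of 1.30 Å for O4-H4 is 0.06 Å shorter than the calculated value.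

One bond remains, the one to O2. The acid formed has an H4-O2 separation of 0.99 Å at the path's end. The saddle point has an H4-O2 bond order of 0.57 at the saddle and an H4-O2 distance of 1.10 Å in the transition structure.

The guess of 1.13 Å for H4-O2 is 0.03 Å longer than the calculated value. Electronic energies include no zero-point energy, and a hydrogen moves in this step. Not drawn is a hydrogen bond at the end, from the former H4 to a carbonyl oxygen (one bond from C7). At the end of this path the pyridine has left the carbon; a shallow tetrahedral adduct on the way is not ruled out at the reference level.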